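In `C#[C:7][CH2:6][CH2:3][C:9](=O)CO>>C#[C:7][C:9](=O)CO.[CH2:6]=[CH2:3]` one bond has to be made, C9-C7, and two have to be broken, C3-C9 and C6-C7. C3-C6 rises to a double bond, and those two carbons leave as `C=C`. What remains is `C#[C:7][C:9](=O)CO`, in which the alkyne carbon C7 and the ketone carbon C9 are now directly joined.

What has to be known before anything is believed about this step? Where the structures came from, to begin with. The saddle point and the minima on both sides were optimised at B3LYP-D3(BJ)/def2-SVP, and at that saddle point the reacting atoms form a ring of four atoms. Every other level here is a single point on those geometries. A sceptic then has two questions. How far does the barrier differ from one level to the next? And how high does it stand at each of them?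

Before any energy is stated, the terms need fixing: the level is B3LYP-D3(BJ)/def2-SVP in the gas phase and the energies are given in electronic energy, unless something else is named; a barrier is counted from the minimum at the reactant end of the path.

Each of the other levels has to be asked in turn. The first check keeps the basis set: set against B3LYP-D3(BJ)/def2-SVP, B3LYP/def2-SVP//B3LYP-D3(BJ)/def2-SVP moves the barrier, counted from the minimum at the reactant end of the path, by 0.7 kcal/mol, which counts as about the same, both in electronic energy in the gas phase. A second check changes functional and basis set at once: set against B3LYP-D3(BJ)/def2-SVP, M06-2X/def2-TZVP//B3LYP-D3(BJ)/def2-SVP raises the barrier, counted from the minimum at the reactant end of the path, by 3.3 kcal/mol, both in electronic energy in the gas phase. The third check does so with another functional: set against B3LYP-D3(BJ)/def2-SVP, ωB97M-V/def2-TZVP//B3LYP-D3(BJ)/def2-SVP raises the barrier, counted from the minimum at the reactant end of the path, by 4.2 kcal/mol, both in electronic energy in the gas phase.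

Those are differences, and a careful reader also wants the values themselves, level by level. Keeping the structures of the saddle point and of the minima on both sides as B3LYP-D3(BJ)/def2-SVP gave them, the barrier in electronic energy above the minimum at the reactant end of the path in the gas phase is 82.0 kcal/mol at B3LYP-D3(BJ)/def2-SVP, 82.7 kcal/mol at B3LYP/def2-SVP, 85.4 kcal/mol at M06-2X/def2-TZVP and 86.2 kcal/mol at ωB97M-V/def2-TZVP.

One question is still open: how far apart do the two ends of the path lie? The calculation gives a reaction energy of 28.8 kcal/mol in electronic energy between the minima at the two ends of the path at B3LYP-D3(BJ)/def2-SVP in the gas phase. Beside it stands a reaction energy of 27.2 kcal/mol in electronic energy between the minima at the two ends of the path at B3LYP/def2-SVP//B3LYP-D3(BJ)/def2-SVP in the gas phase. Then comes a reaction energy of 29.7 kcal/mol in electronic energy between the minima at the two ends of the path at M06-2X/def2-TZVP//B3LYP-D3(BJ)/def2-SVP in the gas phase. The remaining entry is a reaction energy of 29.2 kcal/mol in electronic energy between the minima at the two ends of the path at ωB97M-V/def2-TZVP//B3LYP-D3(BJ)/def2-SVP in the gas phase.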